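The bonds to be made and remade in `O=[C:5]=[CH:4]Br.COC[CH:7]=[O:8]>>COC[C@H:7]1[C@H:4](Br)[C:5](=O)[O:8]1` all lie among four labelled atoms: C4, C5, C7 and O8. The step drawn here, read from left to right, is a [2+2] cycloaddition of a ketene with a carbonyl compound to a beta-lactone.

The ketene `O=[C:5]=[CH:4]Br` has a cumulated unit running from its oxygen through C5 to C4: C5 carries two double bonds, one to that oxygen and one to C4, and no hydrogen. C4 carries one bromine and one hydrogen. The aldehyde `COC[CH:7]=[O:8]` is the second partner. Its carbonyl carbon, C7, bears one hydrogen and a methoxymethyl group, and its carbonyl oxygen, O8, is bonded to C7 alone. Each partner brings one pair of adjacent atoms to the step: C4 and C5 from the ketene, C7 and O8 from the aldehyde. Both molecules are neutral as drawn, and neither holds a ring.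

Two bonds form between the partners. C4-C7 joins the bromine-bearing carbon of the ketene to the carbonyl carbon of the aldehyde. C5-O8 joins the central ketene carbon to the aldehyde oxygen. C4-C5 drops to a single bond, and C7-O8 drops to a single bond. The bromine, the oxygen on C5 and the methoxymethyl group keep their bonds as drawn. What is new in the product `COC[C@@H:7]1[O:8][C:5](=O)[C@H:4]1Br` is a four-membered ring of C4, C5, O8 and C7, with the carbonyl oxygen on C5 outside the ring. C4 now bears the bromine and C7 the methoxymethyl group on adjacent ring carbons, each of them a stereocentre with the configuration drawn.

Counted from the separated molecules: electronic energies, gas phase, geometries from B3LYP-D3(BJ)/def2-SVP throughout. 18.7 kcal/mol at B3LYP/def2-SVP, 13.4 kcal/mol at B3LYP-D3(BJ)/def2-SVP: this step's barrier moves by -5.3 kcal/mol between the two. The 357 steps of its class computed alike show -5.8 kcal/mol in the median for that change, eight of ten between -7.6 kcal/mol and -4.4 kcal/mol: this step lies inside that span. What to allow for on a next step of this class computed alike: 1.8 kcal/mol around the barrier at B3LYP/def2-SVP with the class's median added, as in eight of ten or more of these steps. For this step too the sum came within the allowance: 12.9 kcal/mol, 0.5 kcal/mol from its barrier at B3LYP-D3(BJ)/def2-SVP.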